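`CC(=O)N1[CH2:3][CH:4]=[C:8](O[Si](C)(C)C)[CH2:9]1`

I begin with the ring as drawn. The ring nitrogen carries an acetyl group. C3 and C9 both stand on that nitrogen, with H3 on C3 and H9 on C9. C8 carries the trimethylsilyloxy group. C9 is a direct neighbour of C8, and C4 is joined to C8 by the drawn double bond. It is a five-membered ring with one nitrogen. I write the step out: `CC(=O)N1[CH2:3][CH:4]=[C:8](O[Si](C)(C)C)[CH2:9]1>>CC(=O)n1[cH:3][cH:4][c:8](O[Si](C)(C)C)[cH:9]1.[H][H]`. The step drawn here, read from left to right, is a loss of dihydrogen from a five-membered ring (a 1,4-elimination across the ring).

I set down what must change. H3-C3 breaks, C9-H9 breaks, and H3-H9 forms. Two bonds break and one forms.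

Now the blind reasoning from these structures. The forecaster reasoned that H3-C3 and C9-H9 would be costly to break. It expected the gain from the new pyrrole ring to arrive mostly past the transition state. The forecaster assumed that one hydrogen would leave like a hydride and the other like a proton. The forecaster argued that H3 should be the hydride-like one because the oxygen on C8 would steady the positive charge left behind. It expected C9 to carry the partial negative charge. H3-C3 should stretch first, and H3 should swing toward H9. H3-H9 should then form ahead of the loss of C9-H9. The forecaster pictured two distinct phases, a hydride-like transfer and then a proton-like release. The transition state should sit midway between the two ends.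

Now I walk the path, and I fix my terms. Unless the sentence names something else, read every energy as electronic energy at B3LYP-D3(BJ)/def2-SVP in the gas phase and every barrier as measured from the minimum at the reactant end of the path. The bond orders are of Wiberg's kind, in the IAO basis.

I take H3-H9, H3-C3 and C9-H9 on the climb. The point at 7% of the stretch of the path in which the bonds change has an electronic energy at B3LYP-D3(BJ)/def2-SVP in the gas phase of 36.0 kcal/mol above the minimum at the reactant end of the path, with 1.57 Å for H3-H9 (bond order 0.06), 1.23 Å for H3-C3 (0.84), 1.23 Å for C9-H9 (0.83).

Where does the transition state lie? The transition state lies at 37% of the stretch of the path in which the bonds change.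

How high is that saddle? The calculation gives a barrier of 62.7 kcal/mol above the minimum at the reactant end of the path, in electronic energy at ωB97M-V/def2-TZVP//B3LYP-D3(BJ)/def2-SVP in the gas phase. On the path itself I have a barrier of 59.6 kcal/mol above the minimum at the reactant end of the path, in electronic energy at B3LYP-D3(BJ)/def2-SVP in the gas phase. The blind forecast of 45.0 kcal/mol for the barrier in electronic energy above the minimum at the reactant end of the path at B3LYP-D3(BJ)/def2-SVP in the gas phase was 14.6 kcal/mol too low.

Now the balance of the three bonds at the saddle: the blind forecast that the transition state would be central holds: at the transition state the three forming and breaking bonds stand, on average, at 47% of their change in bond order; under 40% counts as early and over 60% as late, so it is central; the per cent of the stretch measures something else, the place on the way.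

Do C9-H9 and H3-H9 change together or one after the other? The blind forecast that H3-H9 would change before C9-H9 along the path does not hold: along the path C9-H9 and H3-H9 change together. And how do H3-C3 and H3-H9 go? Along the path H3-C3 and H3-H9 change together. The blind forecast that the path would run in two stages does not hold: the path has a single stage.

I look at H3-H9, H3-C3 and C9-H9 again, past the saddle. The point at 75% of the stretch of the path in which the bonds change has an electronic energy at B3LYP-D3(BJ)/def2-SVP in the gas phase of 42.1 kcal/mol above the minimum at the reactant end of the path, with 0.78 Å for H3-H9 (bond order 0.86), 1.92 Å for H3-C3 (0.09), 1.91 Å for C9-H9 (0.10). The point at 75% of that stretch is not the path's end: its energy stands 23.9 kcal/mol above the minimum at the product end of the path. For the whole step I have a reaction energy of 18.2 kcal/mol between the minima at the two ends of the path, in electronic energy at B3LYP-D3(BJ)/def2-SVP in the gas phase.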